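Which bonds have to be made and which broken in `ClC(Cl)(Cl)[C:4]([O:1][C@H:2](c1ccoc1)[CH:5]=[CH2:6])=[NH:7]>>ClC(Cl)(Cl)[C:4](=[O:1])[NH:7][CH2:6]/[CH:5]=[CH:2]/c1ccoc1`? You have to make N7-C6 and break O1-C2. As drawn, from left to right, this step is a [3,3]-sigmatropic rearrangement of an allylic imidate to an amide (the Overman type).

What is the molecule on the left? It is an imidate. C4 carries a trichloromethyl group, a double bond to N7 and a single bond to O1, and N7 bears one hydrogen. O1 is joined to C2, a stereocentre as drawn. C2 holds one hydrogen, a five-membered furan ring and a vinyl group made of C5 and C6. C5 bears one hydrogen, and C6, the terminal carbon of the vinyl group, bears two.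

And the molecule on the right? It is an amide, with the trichloromethyl group on its carbonyl carbon C4. What has happened around C4? C4-O1 rises to a double bond, which makes O1 the carbonyl oxygen, and N7-C4 drops to a single bond. N7 now holds C4, C6 and one hydrogen. C6 is a methylene carbon between N7 and C5. What about the old vinyl group? C5-C6 drops to a single bond, and C2-C5 rises to a double bond, drawn trans, with C6 and the furan ring on opposite sides. What does C2 look like on this side? It carries one hydrogen, the furan ring and its double bond to C5, and the stereocentre of the left-hand side is gone.

The comparison is of electronic energies in the gas phase; the geometries come from B3LYP-D3(BJ)/def2-SVP and stay the same at both levels; a reaction energy is the difference between the reactant and the product, each at its lowest located minimum. This step's reaction energy reads -25.5 kcal/mol at B3LYP-D3(BJ)/def2-SVP and -20.8 kcal/mol at ωB97M-V/def2-TZVP, a shift of +4.7 kcal/mol. Within the class, over 279 counted steps, the same change of level shifts the reaction energy by +2.6 kcal/mol in the median, by +0.6 kcal/mol to +4.7 kcal/mol in eight of ten; this step is among those counted and lies at the upper end of that span. For a further step in this class, the class's rule gives that step's reaction energy at ωB97M-V/def2-TZVP as the one at B3LYP-D3(BJ)/def2-SVP plus 2.6 kcal/mol, allowing 2.1 kcal/mol, that span's farthest reach from its median; such a margin covers the move from one level to the other and says nothing of the error left at the second. For this step the rule yields -25.5 kcal/mol plus 2.6 kcal/mol, that is -22.9 kcal/mol; at ωB97M-V/def2-TZVP the calculation gives -20.8 kcal/mol, 2.1 kcal/mol away, inside the margin.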